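How much does the barrier of this step depend on the kind of calculation, and what do I allow for on a next step of its class?

Let us take the groups as drawn in `C[O:9][CH2:8][C@@:3](C)(N)[CH2:2]N>>C[O:9][C@@:3](C)(N)[CH2:8][CH2:2]N`: O9 carries a methyl group and is bonded to the methylene carbon C8, and C8 is bonded to C3, which bears a methyl group and an amino group and also holds the methylene carbon C2, whose other substituent is a second amino group. A carbon-carbon bond forms, a carbon-oxygen bond forms, a carbon-carbon bond breaks and a carbon-oxygen bond breaks: this pattern the step shares with the other members of its class, steps that start from one molecule, all from two public data sets, all recomputed alike. The class takes in which changing bonds share an atom and leaves out all else in a structure; in size the members go up to 10 non-hydrogen atoms.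

The starting molecule is an open-chain diamine with an ether link, and C3 is its stereocentre, carrying four different groups. C3-C2 breaks, which takes the aminomethyl arm off C3, and C8-O9 breaks, which takes the methoxy group off C8. C8-C2 forms, joining the two methylene carbons, and C3-O9 forms, placing the methoxy group on C3. In the product, `C[O:9][C@@:3](C)(N)[CH2:8][CH2:2]N`, C3 bears the methoxy oxygen O9 beside its methyl and amino groups, and the new C8-C2 bond makes an unbranched two-carbon link from C3 to the amino group on C2.

Gas phase, electronic energies, barriers from the minimum at the reactant end of the path; the geometries come from B3LYP-D3(BJ)/def2-SVP. This step's barrier reads 83.1 kcal/mol at B3LYP/def2-SVP and 82.7 kcal/mol at B3LYP-D3(BJ)/def2-SVP, a move by -0.4 kcal/mol. The 95 steps of its class computed alike show -0.6 kcal/mol in the median for that change, eight of ten between -1.2 kcal/mol and 0.0 kcal/mol: this step lies inside that span. The barrier at B3LYP-D3(BJ)/def2-SVP of a next step computed alike is estimated by its barrier at B3LYP/def2-SVP with the class's median added, give or take 0.6 kcal/mol: eight of ten or more of the counted steps lay inside. 0.4 kcal/mol is this step's miss with nothing added, 0.2 kcal/mol its miss with the median added (83.1 kcal/mol gives 82.5 kcal/mol, against 82.7 kcal/mol at B3LYP-D3(BJ)/def2-SVP); the second is within the allowance. This step is itself among the 95 steps counted.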